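`CN(C)C(=O)[C:1](=[CH2:4])[CH2:7][O:5][C:3]#[N:8]`

A dimethylamide group sits on C1, the middle carbon of the allyl unit, in the reaction drawn as `CN(C)C(=O)[C:1](=[CH2:4])[CH2:7][O:5][C:3]#[N:8]>>CN(C)C(=O)[C:1]([CH2:4][N:8]=[C:3]=[O:5])=[CH2:7]`. The amide is joined to C1 through its carbonyl carbon, and C1 has two methylene neighbours: C4, joined to it by a double bond, and C7, joined to it by a single bond. Each of these two methylene carbons carries two hydrogens and no further carbon group. C7 holds the oxygen O5, and O5 holds the cyano group, whose carbon C3 is triply bonded to the terminal nitrogen N8. The reactant is an allyl cyanate. In the rearrangement the reacting atoms form a ring of six atoms at the transition state. Across that ring, N8-C4 forms as a new carbon-nitrogen bond, and O5-C7 breaks in the same step. In the allyl unit, C1-C4 drops to a single bond and C7-C1 rises to a double bond. In the cyano unit, N8-C3 drops to a double bond and C3-O5 rises to a double bond. The product is an isocyanate, with the new nitrogen-carbon-oxygen group on C4 and a terminal methylene at C7. Of this reaction's class 34 reactions are computed by us and summarised on a card (the numbers of one class's reactions, counted together); each is, as drawn, a [3,3]-sigmatropic rearrangement of an allylic cyanate or thiocyanate to an isocyanate or isothiocyanate; without exception they start from an allyl cyanate. The card's reactions differ from one another in the group on the middle allyl carbon of the cyanate; in all else that is drawn they are alike. A barrier counts from the minimum at the reactant end of the path; all energies are electronic, at ωB97M-V/def2-TZVP//B3LYP-D3(BJ)/def2-SVP in the gas phase. The card's barriers have a median of 20.0 kcal/mol; eight of ten lie between 18.8 kcal/mol and 23.4 kcal/mol. Estimating each member by the median of all the others gives a mean absolute error of 1.3 kcal/mol, and 79% of the members come out within two kcal/mol. Estimated from the other members alone, this reaction's barrier is 20.0 kcal/mol. The calculation on this reaction itself puts the barrier at 21.0 kcal/mol. This barrier lies inside the span in which eight of ten of the card's barriers lie. Estimate and calculation lie 1.0 kcal/mol apart, the estimate too low; on the mean the card errs by 1.3 kcal/mol, so this miss is the smaller. At the saddle point, the card has N8-C4 between 2.33 Å and 2.44 Å in eight of ten reactions and estimates 2.41 Å; calculated: 2.38 Å; the card has O5-C7 between 1.97 Å and 2.07 Å in eight of ten reactions and estimates 2.02 Å; calculated: 2.05 Å.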